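`C[C:5]([CH3:6])=[CH:1]/[CH:3]=[N:4]/c1cccc(C(F)F)c1>>C[C:5](=[CH2:6])/[CH:1]=[CH:3]\[NH:4]c1cccc(C(F)F)c1`

`CC(=O)c1cccc(/[N:4]=[CH:3]/[CH:1]=[C:5](C)[CH3:6])c1>>CC(=O)c1cccc([NH:4]/[CH:3]=[CH:1]\[C:5](C)=[CH2:6])c1`

The pair shown is made of two reactions of a single class: each time, from left to right as drawn, a [1,5] sigmatropic shift of hydrogen from a methyl group, cis to the imine carbon and facing the lone pair of nitrogen, to the nitrogen of a 1-azadiene, giving a dienamine.

One group is all that separates the two structures: the aryl ring on N4 carries a difluoromethyl group in the difluoromethyl member and an acetyl group in the acetyl member.

Left-hand side of each, as I read the drawing: an imine with N4 double-bonded to C3 and bonded to the aryl ring. C3 is joined to C1, and C1 is double-bonded to C5. C5 carries two methyl groups, and C6, holding H6, is one of them.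

Right-hand side of each: a dienamine. N4 now holds the former H6 and the aryl ring, C3 and C1 are double-bonded, and C6 has become a methylene end on C5.

Bond changes, the same for both members. H6-N4 forms and H6-C6 breaks. C3-N4 drops to a single bond, and C1-C3 rises to a double bond. C5-C1 drops to a single bond, and C6-C5 rises to a double bond.

Where the changed group sits: on the ring carbon meta to the one bonded to N4, on both sides of both reactions. That puts it on none of the atoms whose bonds change and next to none of them. It is further off, with one ring carbon between its own ring carbon and the ring carbon bonded to N4.

What is compared throughout is the electronic reaction energy in the gas phase; the four numbers rest on the structures optimised at B3LYP-D3(BJ)/def2-SVP; one definition serves both members: right-hand side less left-hand side, taken between the reactant and the product, each at its lowest located minimum; which member has the lower, that is the more negative, reaction energy is said only for differences above 1.0 kcal/mol.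

At M06-2X/def2-TZVP, 2.3 kcal/mol is computed as the reaction energy of the difluoromethyl member, 1.3 kcal/mol as that of the acetyl member: a difference of 1.0 kcal/mol, too close to call.

The reaction energies at ωB97M-V/def2-TZVP are 3.9 kcal/mol (the difluoromethyl member) and 2.5 kcal/mol (the acetyl member); the difference comes to 1.4 kcal/mol, and the lower value belongs to the acetyl member.

On paper, the acetyl member's reaction forwards and the difluoromethyl member's backwards add up to an exchange, whose energy is the acetyl member's reaction energy less the difluoromethyl member's.

Putting ωB97M-V/def2-TZVP in place of M06-2X/def2-TZVP shifts the difluoromethyl member's reaction energy by +1.6 kcal/mol and the acetyl member's by +1.2 kcal/mol; the difference between the two changes by 0.4 kcal/mol, from -1.0 kcal/mol to -1.4 kcal/mol.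

For 163 counted pairs from 135 reactions of the class, the median sizes are 1.0 kcal/mol for the shift of a reaction energy and 0.3 kcal/mol for the change of a difference; in eight pairs out of ten the change stays at 0.6 kcal/mol or less; a lower member is named at M06-2X/def2-TZVP in 125 pairs; at ωB97M-V/def2-TZVP that member stays lower in 117, gives way in none, and the call is too close in 8; this pair was itself counted for the class.

If a further pair from the class is to be judged, take the difference at ωB97M-V/def2-TZVP to be its value at M06-2X/def2-TZVP: within 0.6 kcal/mol of that value eight times out of ten; of the 125 ranked pairs the ranking survives in 117; one reaction energy alone shifts by 1.0 kcal/mol in the median, at least double the 0.3 kcal/mol of a difference; agreement between the two settings is counted; the accuracy of either level is a separate matter.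

Held against that rule, this pair's difference changes by 0.4 kcal/mol, within the rule's 0.6 kcal/mol; no ranking can be given at M06-2X/def2-TZVP; at ωB97M-V/def2-TZVP the acetyl member is the lower.

How often such an estimate holds was counted on some computed cases of the class; for further cases it may hold less often.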